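Take nothing on trust and begin with what is drawn: `FC(F)[C:6]#[N+:7][S-:2].C[C:9](C)=[CH:1]C1CC1>>C[C:9]1(C)[C:6](C(F)F)=[N:7][S:2][C@@H:1]1C1CC1`. On the left, C6 carries a difluoromethyl group and is triply bonded to N7, which bears the positive charge and is joined to S2, which bears the negative charge. In the alkene, C9 carries two methyl groups, and C1 carries one hydrogen and a cyclopropyl group. Two bonds form, C6-C9 and S2-C1. C9-C1 drops to a single bond. C6-N7 is drawn triple on the left and double on the right. The right side holds a five-membered ring.

The step drawn here, read from left to right, is a 1,3-dipolar cycloaddition of a nitrile sulfide to an alkene.

What is a barrier for this step worth when it carries the name of one level? The saddle point and the minima on both sides were optimised at B3LYP-D3(BJ)/def2-SVP, in gas phase, and every other level here is a single point on those structures. Three things have to be known. How far does the number differ from level to level? What barrier stands at each level? What happens when the starting point is moved? One convention comes here: barriers are counted from the separated molecules; unless something else is named they are given in electronic energy, in the gas phase, at B3LYP-D3(BJ)/def2-SVP.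

What does the dispersion term do? At B3LYP-D3(BJ)/def2-SVP, in electronic energy, the D3(BJ) dispersion term lowers the barrier, counted from the separated molecules, by 10.5 kcal/mol. And the change of basis set, with the structures kept? Set against B3LYP-D3(BJ)/def2-SVP, B3LYP-D3(BJ)/6-31G(d)//B3LYP-D3(BJ)/def2-SVP moves the barrier, counted from the separated molecules, by 0.2 kcal/mol, which counts as about the same, both in electronic energy in the gas phase.

Only now come the barriers themselves. Keeping the structures of the saddle point and of the minima on both sides as B3LYP-D3(BJ)/def2-SVP gave them, the barrier in electronic energy above the separated molecules in the gas phase is 1.7 kcal/mol at B3LYP-D3(BJ)/def2-SVP, 12.2 kcal/mol at B3LYP/def2-SVP and 1.5 kcal/mol at B3LYP-D3(BJ)/6-31G(d).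

Now take the complex of the two partners as the starting point. The calculation has a barrier of 11.9 kcal/mol in electronic energy above the complex of the two partners at B3LYP-D3(BJ)/def2-SVP in the gas phase. The same saddle point carries a barrier of 11.5 kcal/mol in electronic energy above the complex of the two partners at B3LYP-D3(BJ)/6-31G(d)//B3LYP-D3(BJ)/def2-SVP in the gas phase. How wide is the gap between the two starting points at the level of the geometry? Counted from the complex of the two partners the barrier in electronic energy at B3LYP-D3(BJ)/def2-SVP in the gas phase is 10.2 kcal/mol higher than counted from the separated molecules. The depth of the complex is no sharp number here: in a double-zeta basis close partners borrow each other's basis functions, and that lowers both the complex and the transition state by a few kcal/mol against the separated molecules.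

One question remains: what lies between the two sides of the step? For the step as a whole there is a reaction energy of -52.2 kcal/mol in electronic energy between the separate, relaxed molecules of the two sides at B3LYP-D3(BJ)/def2-SVP in the gas phase. The two single-point levels carry a reaction energy of -40.4 kcal/mol in electronic energy between the separate, relaxed molecules of the two sides at B3LYP/def2-SVP//B3LYP-D3(BJ)/def2-SVP in the gas phase and a reaction energy of -52.9 kcal/mol in electronic energy between the separate, relaxed molecules of the two sides at B3LYP-D3(BJ)/6-31G(d)//B3LYP-D3(BJ)/def2-SVP in the gas phase. Outside that comparison, ωB97M-V/def2-TZVP, which benchmarks usually find more accurate, gives this step a barrier of 16.0 kcal/mol above the complex of the two partners and a reaction energy of -60.6 kcal/mol on the same geometries.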